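This case concerns one step and one forecast. The forecaster could see the structures, the bonds that change, the level and the medium, and it saw no energy, no length, no orbital and no charge from the calculation. The step as drawn is `C1CC([C:7]#[N+:1][S-:6])C1.FC(F)(F)[C:3]#[CH:2]>>FC(F)(F)[c:3]1[c:7](C2CCC2)[n:1][s:6][cH:2]1`.

As drawn, from left to right, this step is a 1,3-dipolar cycloaddition of a nitrile sulfide to an alkyne.

Partner A is `[S-:6][N+:1]#[C:7]C1CCC1`, which bears N1, S6 and C7, and partner B is `[CH:2]#[C:3]C(F)(F)F`, which bears C2 and C3. Partner A carries a cyclobutyl ring on C7 and is drawn with a positive charge on N1 and a negative charge on S6. Partner B carries a trifluoromethyl group on C3, and C2 bears a hydrogen. Two bonds form, C7-C3 and S6-C2. The product is a five-membered ring that keeps the cyclobutyl and trifluoromethyl groups on neighbouring carbons.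

The forecaster reasoned from these structures alone. It reasoned that the nitrile sulfide would be an unstable dipole with a small gap between its frontier orbitals. It expected the trifluoromethyl group to lower the empty orbital of the alkyne. The forecaster concluded that donation from the dipole into the alkyne would be the main interaction and would keep the barrier down. For the geometry, the forecaster pictured C3 as the electron-poor alkyne carbon, probably mistakenly, since a trifluoromethyl group usually makes the far carbon, here C2, the electrophilic one. From that premise it reasoned that the orbital match of C7 with C3 would make C7-C3 the shorter bond at the transition state, though in fact the stronger match is probably that of S6 with C2. The forecaster expected S6-C2 to stay the longer of the two, since a sulfur-carbon bond should be intrinsically long in the product. The forecaster expected both bonds to remain far from their final lengths at the transition state. It also expected a strongly exothermic step, and it concluded that the transition state would be early.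

Turning to the energies, what follows is enthalpy at ωB97M-V/def2-TZVP on geometries from B3LYP-D3(BJ)/def2-SVP in the gas phase wherever nothing else is named, with each barrier counted from the separated molecules. The path runs in one stage. Across the whole step the calculation finds a reaction energy of -89.8 kcal/mol in enthalpy between the separate, relaxed molecules of the two sides at ωB97M-V/def2-TZVP//B3LYP-D3(BJ)/def2-SVP in the gas phase. How high is the saddle point above the starting molecules? On the geometries optimised at B3LYP-D3(BJ)/def2-SVP, the saddle point's and those of the minima on both sides, the barrier in enthalpy above the separated molecules in the gas phase comes to 7.1 kcal/mol at M06-2X/def2-TZVP, 6.9 kcal/mol at ωB97X-D/6-311+G(d,p), 4.6 kcal/mol at ωB97X-D/def2-SVP and 5.6 kcal/mol at ωB97M-V/def2-TZVP. The blind forecast of 9.5 kcal/mol for the barrier in enthalpy above the separated molecules at ωB97M-V/def2-TZVP//B3LYP-D3(BJ)/def2-SVP in the gas phase lies 3.9 kcal/mol over the calculated value.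

What do the frontier orbitals of the separate partners look like? The computed occupied levels include the HOMO of partner A at -5.6 eV at B3LYP-D3(BJ)/def2-SVP and the HOMO of partner B at -8.9 eV at B3LYP-D3(BJ)/def2-SVP. Of the two pairings across the partners, the gap from the HOMO of partner B to the LUMO of partner A at B3LYP-D3(BJ)/def2-SVP, 8.5 eV, is larger than the gap from the HOMO of partner A to the LUMO of partner B at B3LYP-D3(BJ)/def2-SVP, 5.3 eV. The cost of reaching the saddle-point geometry comes next, partner by partner. The electronic distortion energy of partner A at B3LYP-D3(BJ)/def2-SVP in the gas phase, 9.7 kcal/mol, and that of partner B, 8.9 kcal/mol, are about the same. The same analysis gives an electronic interaction energy of -18.4 kcal/mol between the two distorted partners at the transition state at B3LYP-D3(BJ)/def2-SVP in the gas phase.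

The geometry of the saddle point is the next question. The optimised structure has C7-C3 at 2.42 Å at the transition state. The forecast of 2.25 Å for C7-C3 is 0.17 Å shorter than the calculated value. On the sulfur side the same structure has S6-C2 at 2.65 Å. The forecast of 2.55 Å for S6-C2 is 0.10 Å shorter than the calculated value and counts as a hit. For reference, the path closes with C7-C3 at 1.44 Å at the product end of the path and S6-C2 at 1.72 Å.

How far have the bonds come? For this question, charges are IAO charges and bond orders are Wiberg bond orders in the IAO basis, at B3LYP-D3(BJ)/def2-SVP. The bond order of C7-C3 at the transition state, 0.19, is smaller than that of S6-C2, 0.26. C7-N1 and C3-C2 are drawn as triple bonds in the reactants. The saddle point has C7-N1 with a bond order of 2.24 at the transition state and C3-C2 with a bond order of 2.60. Between the two molecules, partner A has given up 0.14 e of charge at the transition state, and partner B has taken up 0.14 e of charge at the transition state. On the scale from reactants to product, C7-C3 has made 16% of its change in bond order at the transition state, and S6-C2 has made 20% of its change in bond order. On average the two forming bonds stand at 18% of their change in bond order. Concerning the position of the saddle point on the path, the blind forecast that the transition state would be early holds: this is an early transition state.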